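Start with the two partners lying side by side as a complex, every bond still as drawn. One is `[CH:9]#[N+:5][CH2-:3]`, a chain of three heavy atoms with C9 at one end, N5 in the middle and the methylene carbon C3, which carries the formal negative charge, at the other end. N5 carries the formal positive charge. The other partner is the alkene `C[C:4](C1CC1)=[CH2:1]`. Its C1 is a plain methylene end, while C4 bears a methyl group and a cyclopropyl ring.

The product is `C[C@@:4]1(C2CC2)[CH2:3][N:5]=[CH:9][CH2:1]1`. Reading the labels across, C9-C1 forms and C3-C4 forms. The three atoms of one partner and the two alkene carbons are thereby tied into a ring of five atoms. The alkene bond C1-C4 drops to a single bond, and the C9-N5 triple bond drops to a double bond. C4 ends up with four carbon neighbours, and the cyclopropyl ring comes through untouched.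

That leaves the questions a drawing cannot settle. How high is the climb? Where on the way does the top sit? Does one of the two new bonds run ahead of the other, or do they keep pace? Is there any resting place between the complex and the ring?

Two conventions are needed for what comes next. On the energies, barriers are counted from the complex of the two partners; unless something else is named they are given in electronic energy, in the gas phase, at B3LYP-D3(BJ)/def2-SVP. On the bonds, by bond order is meant the Wiberg bond order in the IAO basis, by charge the IAO charge.

Now walk the path from the reactant end, and look at the two gaps that have to close, from C9 to C1 and from C3 to C4. 3% into the stretch of the path in which the bonds change, the electronic energy at B3LYP-D3(BJ)/def2-SVP in the gas phase stands at 6.5 kcal/mol above the complex of the two partners; C9-C1 is 2.72 Å long (bond order 0.06), C3-C4 is 2.80 Å long (0.05).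

The next thing to look for is the top of the hill. On the matter of position, the transition state lies at 34% of the stretch of the path in which the bonds change. Taking the bonds as the yardstick, judged by how far the bond changes have come, the transition state is early. The height of that top comes out as a barrier of 11.7 kcal/mol in electronic energy above the complex of the two partners at B3LYP-D3(BJ)/def2-SVP in the gas phase. A single-point energy on the same geometries yields a barrier of 13.8 kcal/mol in electronic energy above the complex of the two partners at ωB97M-V/def2-TZVP//B3LYP-D3(BJ)/def2-SVP in the gas phase.

What about the pacing of the two new bonds? In the optimised saddle point, at the transition state, C9-C1 and C3-C4 are about equally far along. Beyond the top the midpoints of both bonds can be located: C9-C1 is half changed at 50% of the stretch of the path in which the bonds change, and C3-C4 is half changed at 51% of that stretch.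

As for a resting place on the way, the path runs in one stage.

What remains is the product end of the stretch. The things to read there are the same two carbon-carbon distances, their bond orders, and where the energy stands against the starting complex. 97% into the stretch of the path in which the bonds change, the electronic energy at B3LYP-D3(BJ)/def2-SVP in the gas phase stands at 48.1 kcal/mol below the complex of the two partners; C9-C1 is 1.65 Å long (bond order 0.96), C3-C4 is 1.79 Å long (0.89).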